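Question: how high is the barrier of the step `COc1cccc([N+:5]([BH3-:4])=[C:6](C)C)c1>>COc1cccc([N:5]([BH2:4])[CH:6](C)C)c1`, and which number does the word barrier stand for?

On the left, N5 carries the aryl ring with its methoxy group, the boron atom B4, and a double bond to C6. C6 bears two methyl groups, and B4 bears three hydrogens, one of them H4. N5 has a formal positive charge and B4 a formal negative one. On the right these formal charges are gone. H4-C6 forms, B4-H4 breaks, and C6-N5 drops to a single bond.

As drawn, from left to right, this step is a hydride shift from boron to carbon in the Lewis adduct of a borane and an imine. The step starts from the Lewis adduct of the borane and the imine, and the B-N bond stays; this calculation treats that adduct alone, in the gas phase.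

The forecaster pictured a compressed transition state with H4 bridging B4 and C6. It concluded that this tight geometry would set the barrier. It reasoned that the two methyl groups on C6 would push the barrier up a little. The forecaster expected a clearly downhill reaction. It reasoned that trading the boron-hydrogen bond for a stronger carbon-hydrogen bond would pay. It also expected a boron-nitrogen interaction to make up for the lost carbon-nitrogen pi bond. It reasoned that the neutral product would shed the charge separation of the reactant.

Unless something else is named, an energy here is an electronic energy at ωB97M-V/def2-TZVP on geometries from B3LYP-D3(BJ)/def2-SVP in the gas phase, and a barrier is counted from the reactant at its lowest located minimum. The calculation arrives at a barrier of 25.6 kcal/mol in electronic energy above the reactant at its lowest located minimum at ωB97M-V/def2-TZVP//B3LYP-D3(BJ)/def2-SVP in the gas phase. The blind forecast of 26.0 kcal/mol for the barrier in electronic energy above the reactant at its lowest located minimum at ωB97M-V/def2-TZVP//B3LYP-D3(BJ)/def2-SVP in the gas phase was 0.4 kcal/mol too high, which counts as a hit.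

That figure is the bare electronic one, and the vibrations come in from here on. Next comes a barrier of 24.8 kcal/mol in electronic energy with zero-point energy above the reactant at its lowest located minimum at ωB97M-V/def2-TZVP//B3LYP-D3(BJ)/def2-SVP in the gas phase. For the enthalpy the calculation has a barrier of 24.3 kcal/mol in enthalpy above the reactant at its lowest located minimum at ωB97M-V/def2-TZVP//B3LYP-D3(BJ)/def2-SVP in the gas phase. The free energy then stands at a barrier of 25.9 kcal/mol in free energy (harmonic, 1 atm) above the reactant at its lowest located minimum at ωB97M-V/def2-TZVP//B3LYP-D3(BJ)/def2-SVP in the gas phase.

The treatment of low modes after Grimme gives each vibration an entropy between that of a harmonic oscillator and that of a free rotor, the closer to the rotor the softer the vibration, while zero-point energy and enthalpy stay harmonic. This treatment brings a barrier of 25.5 kcal/mol in free energy (low modes after Grimme, 1 atm) above the reactant at its lowest located minimum at ωB97M-V/def2-TZVP//B3LYP-D3(BJ)/def2-SVP in the gas phase.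

The standard state is the remaining choice among the kinds of energy. The harmonic treatment comes to a barrier of 25.9 kcal/mol in free energy (harmonic, 1 M) above the reactant at its lowest located minimum at ωB97M-V/def2-TZVP//B3LYP-D3(BJ)/def2-SVP in the gas phase. With the low modes after Grimme, the molar standard state brings a barrier of 25.5 kcal/mol in free energy (low modes after Grimme, 1 M) above the reactant at its lowest located minimum at ωB97M-V/def2-TZVP//B3LYP-D3(BJ)/def2-SVP in the gas phase.

From where is the barrier counted? A second zero stands beside the lowest minimum of the reactant. From that zero the climb comes out as a barrier of 25.5 kcal/mol in electronic energy above the minimum at the reactant end of the path at ωB97M-V/def2-TZVP//B3LYP-D3(BJ)/def2-SVP in the gas phase.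

Where does the step lead? The step ends with a reaction energy of -23.9 kcal/mol in electronic energy between the minima at the two ends of the path at ωB97M-V/def2-TZVP//B3LYP-D3(BJ)/def2-SVP in the gas phase. The step also has a reaction energy of -23.6 kcal/mol in electronic energy between the minima at the two ends of the path at B3LYP-D3(BJ)/def2-SVP in the gas phase. The calculation adds a reaction energy of -23.8 kcal/mol in electronic energy between the separate, relaxed molecules of the two sides at ωB97M-V/def2-TZVP//B3LYP-D3(BJ)/def2-SVP in the gas phase. The blind forecast of -32.0 kcal/mol for the reaction energy in electronic energy between the separate, relaxed molecules of the two sides at ωB97M-V/def2-TZVP//B3LYP-D3(BJ)/def2-SVP in the gas phase was 8.2 kcal/mol too low.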